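Question: how does the carbamoyl group of `C/[N:5]=[C:8](\O)[CH2:9][C:3](N)=O` travel from carbon to nitrogen to give `C=C(O)N(C)C(N)=O`, and how high is the barrier on the way?

Read the structures as drawn. C3 is a carbonyl carbon that also carries an amino group, and in the reactant it hangs on the methylene carbon C9. C9 is joined to C8, which bears a hydroxyl group and is doubly bonded to N5. N5 carries a methyl group. In the product C3 sits on N5 and C9 has become a terminal methylene end. The list of changes is short. C3-N5 forms. C9-C3 breaks. C9-C8 rises to a double bond. C8-N5 drops to a single bond. The reacting atoms C3, N5, C8 and C9 form a ring of four atoms at the transition state.

From the structures alone, the forecaster pictured the shift as an attack of the lone pair on N5 at the carbonyl carbon. It reasoned that the bond to the methylene carbon would give way only once the new bond was largely made. The path should therefore show bond making and then bond breaking, two phases through a single transition state. The forecaster judged the amide carbonyl a poor electrophile and thought the lone pair on the imine nitrogen badly placed for the attack. The small ring was expected to add to the cost, so that the barrier should be high. The forecaster assumed reactant and product to be tautomer-type species close in stability, so that the transition state should sit about midway.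

Now the path itself, with two conventions stated once. On the energies, barriers are counted from the minimum at the reactant end of the path; unless something else is named they are given in electronic energy, in the gas phase, at B3LYP-D3(BJ)/def2-SVP. On the electronic descriptors, charges are IAO charges and bond orders are Wiberg bond orders in the IAO basis.

Start where the changing stretch opens and look at the two bonds to C3: at 2% of the stretch of the path in which the bonds change the electronic energy at B3LYP-D3(BJ)/def2-SVP in the gas phase is 30.2 kcal/mol above the minimum at the reactant end of the path, with C3-N5 at 2.17 Å (bond order 0.09), C9-C3 at 1.57 Å (0.91).

The next thing to ask is the height of the top. The calculation gives a 55.4 kcal/mol barrier in electronic energy above the minimum at the reactant end of the path at B3LYP-D3(BJ)/def2-SVP in the gas phase. Single points on the same geometries yield a 54.8 kcal/mol barrier in electronic energy above the minimum at the reactant end of the path at ωB97M-V/def2-TZVP//B3LYP-D3(BJ)/def2-SVP in the gas phase. Concerning the height, the blind forecast of 36.0 kcal/mol for the barrier in electronic energy above the minimum at the reactant end of the path at B3LYP-D3(BJ)/def2-SVP in the gas phase was 19.4 kcal/mol too low.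

Where along the stretch does that top lie? In the calculation, the transition state comes at 37% of the stretch of the path in which the bonds change. The blind forecast that the transition state would be central holds: judged by how far the bond changes have come, the transition state is central.

Which of the two bonds to C3 moves at what point? The computed bond orders say that C3-N5 reaches half of its change at 28% of the stretch of the path in which the bonds change, and C9-C3 reaches half of its change at 38% of that stretch. As for the sequence, the blind forecast that C3-N5 would change before C9-C3 along the path has the numbers leaning for it: they put C3-N5 ahead, though not by enough on every measure for a firm call.

Beyond the top, look again at C3 and its two partners, now on the product side: at 75% of the stretch of the path in which the bonds change the electronic energy at B3LYP-D3(BJ)/def2-SVP in the gas phase is 16.8 kcal/mol above the minimum at the reactant end of the path, with C3-N5 at 1.44 Å (bond order 0.92), C9-C3 at 2.69 Å (0.01).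

What remains is the form of the path as a whole: the blind forecast that the path would run in two stages does not hold: along the path the bonds change in one stage.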